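`CC(C)/[CH:2]=[S+:8]/[O-:1].C/[CH:7]=[CH:4]\c1ccco1`

C2-C4 and O1-C7 are the two bonds that have to form in `CC(C)/[CH:2]=[S+:8]/[O-:1].C/[CH:7]=[CH:4]\c1ccco1>>CC(C)[C@H:2]1[S:8][O:1][C@H:7](C)[C@@H:4]1c1ccco1`. No bond is drawn as breaking outright, yet C2-S8 drops to a single bond, and C4-C7 drops to a single bond. The step drawn here, read from left to right, is a 1,3-dipolar cycloaddition of a sulfine (a thiocarbonyl oxide) to an alkene. On the left, the sulfine carries an isopropyl group and a hydrogen on C2, and its sulfur S8 stands between C2 and O1, with a positive formal charge on S8 and a negative one on O1. The alkene carries a methyl group on C7 and a furan ring on C4, with a hydrogen on each of these two carbons. On the right, the isopropyl group remains on C2, the methyl group on C7 and the furan ring on C4. C2 is now joined to S8 and to C4, C4 to C7, and C7 to O1, while O1 stays joined to S8, so these five atoms make up a five-membered ring, and both formal charges have gone. The atoms C2, C4 and C7 are stereocentres in the product as drawn. The path followed here is the exo one. What the drawings leave open is how high the path climbs and where its transition state lies.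

In what follows, the level is B3LYP-D3(BJ)/def2-SVP in the gas phase and the energies are given in electronic energy, unless something else is named; a barrier is counted from the complex of the two partners, and by bond order is meant the Wiberg bond order in the IAO basis. What separates C2 from C4, and O1 from C7, at a point on the climb? At 24% of the stretch of the path in which the bonds change the electronic energy at B3LYP-D3(BJ)/def2-SVP in the gas phase is 13.2 kcal/mol above the complex of the two partners, with C2-C4 at 2.56 Å (bond order 0.11), O1-C7 at 2.33 Å (0.13). Where along the stretch that carries C2-C4 and O1-C7 does the transition state lie? The transition state lies at 48% of the stretch of the path in which the bonds change. How high is the barrier to forming C2-C4 and O1-C7? The calculation finds a barrier of 18.0 kcal/mol in electronic energy above the complex of the two partners at B3LYP-D3(BJ)/def2-SVP in the gas phase, beside a barrier of 25.3 kcal/mol in electronic energy above the complex of the two partners at ωB97M-V/def2-TZVP//B3LYP-D3(BJ)/def2-SVP in the gas phase. How much of their change in bond order have C2-C4 and O1-C7 made at the transition state? The two forming bonds have made 37% of their change in bond order at the transition state, on average: by that measure (under 40% early, over 60% late) it is early; where it lies on the way, in per cent of the stretch, is another measure.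

Then look again at C2-C4 and O1-C7. At 49% of the stretch of the path in which the bonds change the electronic energy at B3LYP-D3(BJ)/def2-SVP in the gas phase is 18.0 kcal/mol above the complex of the two partners, with C2-C4 at 2.27 Å (bond order 0.36), O1-C7 at 2.05 Å (0.38). The point at 49% of that stretch is not the path's end: its energy stands 48.4 kcal/mol above the minimum at the product end of the path. The calculation gives a reaction energy of -30.4 kcal/mol in electronic energy between the minima at the two ends of the path at B3LYP-D3(BJ)/def2-SVP in the gas phase.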